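What sits on the atoms that react? The step as drawn is `C/[CH:9]=[CH:3]/[CH:7]=[CH:1]/Cl.CCC[CH:5]=[O:2]>>CCC[C@@H:5]1[C@H:1](Cl)[CH:7]=[CH:3][C@H:9](C)[O:2]1`. Chlorine is bonded to C1 at one end of the diene, and a methyl group is bonded to C9 at the other. C5 is the carbonyl carbon of the aldehyde and bears the propyl chain, and O2 is its oxygen. The step drawn here, read from left to right, is a hetero-Diels-Alder reaction of a diene with a heterodienophile.

What has to change? C1-C5 forms and C9-O2 forms. C5-O2 drops to a single bond, C1-C7 drops to a single bond, C3-C9 drops to a single bond, and C7-C3 rises to a double bond. The drawn product has a ring of six atoms, with chlorine still on C1 and the methyl group still on C9.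

What could be guessed from this alone? One would expect the methyl on C9 to help the diene slightly. The chlorine on C1 should damp that end of the diene. The forecaster reasoned that a plain aldehyde with no activating group and no catalyst would be a reluctant partner. It concluded that the substituents would do little to help. The new carbon-oxygen sigma bond should be strong, but the forecaster thought the lost carbonyl pi bond would cost more than a lost alkene pi bond. It expected the energy released to be smaller than in an all-carbon case.

A height means nothing until its terms are fixed, and here they are these: unless something else is named, barriers are counted from the separated molecules and given in electronic energy, in the gas phase, at ωB97M-V/def2-TZVP//B3LYP-D3(BJ)/def2-SVP. How high, then, is the saddle point? The calculation finds a barrier that comes to 23.4 kcal/mol above the separated molecules, in electronic energy at ωB97M-V/def2-TZVP//B3LYP-D3(BJ)/def2-SVP in the gas phase. The blind forecast of 30.0 kcal/mol for the barrier in electronic energy above the separated molecules at ωB97M-V/def2-TZVP//B3LYP-D3(BJ)/def2-SVP in the gas phase turned out 6.6 kcal/mol too high.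

A sceptic next asks how much of that height hangs on the method. On the geometries optimised at B3LYP-D3(BJ)/def2-SVP, the saddle point's and those of the minima on both sides, the barrier in electronic energy above the separated molecules in the gas phase comes to 18.6 kcal/mol at B3LYP-D3(BJ)/def2-SVP, 21.0 kcal/mol at M06-2X/6-31G(d), 24.0 kcal/mol at M06-2X/def2-TZVP and 23.4 kcal/mol at ωB97M-V/def2-TZVP. How far does each of the two intermediate steps away from the geometry's own method carry? With B3LYP-D3(BJ)/def2-SVP as the reference, M06-2X/6-31G(d)//B3LYP-D3(BJ)/def2-SVP gives a barrier, counted from the separated molecules, that is 2.4 kcal/mol higher, in electronic energy in the gas phase. With B3LYP-D3(BJ)/def2-SVP as the reference, M06-2X/def2-TZVP//B3LYP-D3(BJ)/def2-SVP gives a barrier, counted from the separated molecules, that is 5.4 kcal/mol higher, in electronic energy in the gas phase.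

One question about the barrier remains: what do the surroundings do to it? Going from the gas phase to a conductor-like polarizable continuum model of acetonitrile at B3LYP-D3(BJ)/def2-SVP, in electronic energy, raises the barrier, counted from the separated molecules, by 1.9 kcal/mol. Next, going from the gas phase to the SMD (solvation model based on density) continuum model of acetonitrile at B3LYP-D3(BJ)/def2-SVP, in electronic energy, raises the barrier, counted from the separated molecules, by 1.8 kcal/mol. Finally, going from the gas phase to the SMD (solvation model based on density) continuum model of toluene at B3LYP-D3(BJ)/def2-SVP, in electronic energy, raises the barrier, counted from the separated molecules, by 1.4 kcal/mol.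

Where does the step lead? The step ends with a reaction energy of -19.5 kcal/mol between the minima at the two ends of the path, in electronic energy at B3LYP-D3(BJ)/def2-SVP in the gas phase. The calculation also gives a reaction energy of -22.2 kcal/mol between the minima at the two ends of the path, in electronic energy at ωB97M-V/def2-TZVP//B3LYP-D3(BJ)/def2-SVP in the gas phase. Another count yields a reaction energy of -28.2 kcal/mol between the separate, relaxed molecules of the two sides, in electronic energy at ωB97M-V/def2-TZVP//B3LYP-D3(BJ)/def2-SVP in the gas phase. The blind forecast of -14.0 kcal/mol for the reaction energy in electronic energy between the separate, relaxed molecules of the two sides at ωB97M-V/def2-TZVP//B3LYP-D3(BJ)/def2-SVP in the gas phase turned out 14.2 kcal/mol too high.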